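At the reactant end of the path the two partners are the anion `C=C[O-:3]`, whose formal negative charge stands on O3, and the cyclic ketone `C[C:8]1=[CH:9]CCC[C:5]1=[O:2]`. The ketone's ring has six members. In it, C5 carries O2 as a carbonyl group, C8 is bonded to C5 and carries a methyl group, and C8 is double-bonded to C9, which carries one hydrogen. With labels on the reacting atoms, the step as drawn is `C=C[O-:3].C[C:8]1=[CH:9]CCC[C:5]1=[O:2]>>C=C[O:3][C@@H:9]1CCC[C:5]([O-:2])=[C:8]1C`.

The step drawn here, read from left to right, is a conjugate addition to an unsaturated carbonyl compound.

Comparing the two sides of the drawing, O3-C9 forms. C9-C8 drops to a single bond, C8-C5 rises to a double bond, and C5-O2 drops to a single bond. The formal negative charge stands on O2 in the product `C=C[O:3][C@@H:9]1CCC[C:5]([O-:2])=[C:8]1C`, and C9 is drawn there with a defined configuration, carrying O3, one hydrogen and two ring carbons. The methyl group stays on C8, the anion's two carbons keep their double bond as drawn, and the three ring methylene groups are drawn alike on both sides. What the drawing leaves open is the course of the path between these structures, and that takes a calculation.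

Bond orders are Wiberg bond orders in the IAO basis. For the path itself, unless something else is named, an energy here is an electronic energy at B3LYP-D3(BJ)/ma-def2-SVP (with p functions on hydrogen) in a conductor-like polarizable continuum model of dimethyl sulfoxide, and a barrier is counted from the complex of the two partners; the geometries were optimised in that medium too. Along the path the bonds change in one stage.

The atoms to look at are O3 and C9, the pair drawn as joined on the product side. How far apart do they stand near the middle of the stretch, and at what energy? At 49% of the stretch of the path in which the bonds change the electronic energy at B3LYP-D3(BJ)/ma-def2-SVP (with p functions on hydrogen) in a conductor-like polarizable continuum model of dimethyl sulfoxide is 5.6 kcal/mol above the complex of the two partners, with O3-C9 at 2.22 Å (bond order 0.17).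

C9 is the ring atom that takes up O3. At what point of the stretch is O3-C9 half changed? O3-C9 is half changed at 74% of the stretch of the path in which the bonds change.

How high is the barrier of this step? The climb comes out as a 9.1 kcal/mol barrier in electronic energy above the complex of the two partners at B3LYP-D3(BJ)/ma-def2-SVP (with p functions on hydrogen) in a conductor-like polarizable continuum model of dimethyl sulfoxide. Beside it stands an 8.9 kcal/mol barrier in electronic energy above the complex of the two partners at ωB97M-V/def2-TZVP//B3LYP-D3(BJ)/ma-def2-SVP (with p functions on hydrogen) in a conductor-like polarizable continuum model of dimethyl sulfoxide.

Where does the transition state lie? The transition state lies at 81% of the stretch of the path in which the bonds change. O3 and C9 are the atoms to look at there: at 81% of the stretch of the path in which the bonds change the electronic energy at B3LYP-D3(BJ)/ma-def2-SVP (with p functions on hydrogen) in a conductor-like polarizable continuum model of dimethyl sulfoxide is 9.1 kcal/mol above the complex of the two partners, with O3-C9 at 1.81 Å (bond order 0.50).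

The point at 81% of that stretch is not the path's end: its energy stands 2.1 kcal/mol above the minimum at the product end of the path. The calculation finds a 7.0 kcal/mol reaction energy in electronic energy between the minima at the two ends of the path at B3LYP-D3(BJ)/ma-def2-SVP (with p functions on hydrogen) in a conductor-like polarizable continuum model of dimethyl sulfoxide.

How far have the bond changes come at the transition state? Judged by how far the bond changes have come, the transition state is late.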